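The bonds to make and break, by atom label, come straight off the drawn reaction: `Fc1cccc([C:2]#[N+:1][O-:5])c1.C[C:6](F)=[CH2:4]>>C[C@:6]1(F)[O:5][N:1]=[C:2](c2cccc(F)c2)[CH2:4]1`. The step drawn here, read from left to right, is a 1,3-dipolar cycloaddition of a nitrile oxide to an alkene.

Two bonds have to be made: C2-C4 and O5-C6. On the left stand two molecules. One is the nitrile oxide `[O-:5][N+:1]#[C:2]c1cccc(F)c1`, whose chain runs from C2 through N1 to O5, with a formal plus charge on N1 and a formal minus charge on O5. C2 carries a benzene ring with a fluorine in the meta position. The other is the alkene `[CH2:4]=[C:6](C)F`, propene with a fluorine on its inner carbon. Its double bond joins C4, a methylene end, to C6, which carries the fluorine and a methyl group. The new bond C2-C4 ties the carbon of the nitrile oxide to that methylene end, and the new bond O5-C6 ties its oxygen to the carbon bearing the fluorine. On the right stands one molecule, `C[C@@:6]1(F)[CH2:4][C:2](c2cccc(F)c2)=[N:1][O:5]1`, a five-membered ring with O5 and N1 as neighbours and no formal charges. C4-C6 drops to a single bond. C2-N1, drawn triple on the left, is drawn double on the right. No pair of bonded atoms comes apart in the drawing. In the product C6 is a stereocentre, and the drawing gives one of its two mirror forms.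

Throughout this class two molecules become one; for both reaction energies the reactant side's energy is taken off the product side's: a difference between the separate, relaxed molecules of the two sides; the geometries, the harmonic frequencies and the energies all come from one level, B3LYP-D3(BJ)/def2-SVP in the gas phase. For this step the calculation gives a reaction energy of -51.1 kcal/mol in electronic energy and of -47.3 kcal/mol with zero-point energy: its correction is +3.8 kcal/mol. Every vibration keeps some energy even at absolute zero, its zero-point energy; two molecules end as one, so free motion has turned into further vibrations, and the product side holds more zero-point energy. Leaving the class aside and counting all 22,029 computed steps in which two molecules become one, none larger than 28 non-hydrogen atoms, +4.5 kcal/mol is the median correction, and from +3.4 kcal/mol to +5.6 kcal/mol lie four in five; without a class to go by, the estimate is the electronic reaction energy plus 4.5 kcal/mol, give or take 1.1 kcal/mol. That margin comes from the classes counted, most of them cycloadditions, and holds less often outside them. Narrowed to this class (1,539 counted steps) the median correction is +3.8 kcal/mol and four in five fall between +3.0 kcal/mol and +4.6 kcal/mol; the step told here stands inside that range. The class's rule gives a further step's reaction energy with zero-point energy as its electronic reaction energy plus 3.8 kcal/mol, give or take 0.8 kcal/mol, that range's farthest reach from its median; such a margin covers the correction alone and says nothing of how accurate either reaction energy is. The coarser rule, worked on this step, gives -46.6 kcal/mol where the calculation has -47.3 kcal/mol: 0.7 kcal/mol apart, inside the coarser rule's margin of 1.1 kcal/mol. With the class's median, -51.1 kcal/mol plus 3.8 kcal/mol, the estimate for this step, -47.3 kcal/mol, meets the computed value to the tenth; here the class's rule comes nearer. With the geometries unchanged, a better level, ωB97M-V/def2-TZVP, gives this step an electronic reaction energy of -58.3 kcal/mol.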